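Two bonds have to break in `CC(C)(C)[C@@H:4]1[CH2:9][N:3](C)[C:2]1=O>>C[N:3]=[C:2]=O.CC(C)(C)[CH:4]=[CH2:9]`: C4-C2 and C9-N3. As drawn, from left to right, this step is a [2+2] cycloreversion of a beta-lactam to an alkene and an isocyanate. The reactant `C[N:3]1[CH2:9][C@@H:4](C(C)(C)C)[C:2]1=O` contains a four-membered ring of C2, C4, C9 and N3, joined in that order and closed by the bond between N3 and C2. C2 is the carbonyl carbon of the lactam: it carries a doubly bonded oxygen and no hydrogen, and its ring neighbours are N3 and C4. N3 bears a methyl group. C4 bears a tert-butyl group and one hydrogen and is the stereocentre of the drawn molecule, while C9 is a methylene carbon lying between C4 and N3. With C4-C2 and C9-N3 gone, the ring atoms stand in two pairs, and one molecule on the left gives two on the right. The pair C2 and N3 belongs to the isocyanate `C[N:3]=[C:2]=O`, in which N3-C2 rises to a double bond and C2 has two neighbours, each joined to it by a double bond. The pair C4 and C9 belongs to the alkene `[CH2:9]=[CH:4]C(C)(C)C`, in which C4-C9 rises to a double bond. There, C9 is a terminal methylene end, and C4 is a stereocentre no longer. Each product is an open chain. One set of geometries, optimised at B3LYP-D3(BJ)/def2-SVP, serves both levels; by reaction energy is meant the difference between the separate, relaxed molecules of the two sides; electronic energies in the gas phase are used throughout. At B3LYP/def2-SVP this step's reaction energy is 14.1 kcal/mol; at B3LYP-D3(BJ)/def2-SVP it is 20.4 kcal/mol; the shift is +6.3 kcal/mol. Within the class, over 46 counted steps, the median shift is +5.2 kcal/mol, with eight of ten between +4.4 kcal/mol and +6.2 kcal/mol; this step is among those counted and lies over that span. For a further step in this class, the estimate of the reaction energy at B3LYP-D3(BJ)/def2-SVP is the value at B3LYP/def2-SVP plus 5.2 kcal/mol, usually to within 1.0 kcal/mol (how far that span reaches from its median); the margin is on the shift between the two levels alone, not on how accurate either level is. Applied to this step, the rule turns 14.1 kcal/mol into 19.3 kcal/mol (plus 5.2 kcal/mol), against 20.4 kcal/mol at B3LYP-D3(BJ)/def2-SVP; the difference, 1.1 kcal/mol, is outside the margin.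

How often such an estimate holds was counted on some computed cases of the class; for further cases it may hold less often.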